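`COC(=O)[N:9]=[N+:1]=[N-:7].CC(=O)N(C)[CH:4]=[CH2:8]>>COC(=O)[N:9]1[N:1]=[N:7][C@H:4](N(C)C(C)=O)[CH2:8]1`

`COC(=O)[N:9]=[N+:1]=[N-:7].C[CH:4]=[CH2:8]>>COC(=O)[N:9]1[N:1]=[N:7][C@H:4](C)[CH2:8]1`

The two reactions shown share their class: either one, taken from left to right as drawn, is a 1,3-dipolar cycloaddition of an azide to an alkene.

Both reactions start from the same azide: a chain of three nitrogens, N9, N1 and N7, with the ester group on N9. On the left-hand side of each reaction, this azide stands beside an alkene whose double bond is C8-C4, with C8 as a bare methylene end. On the right-hand side of each stands one molecule, a five-membered ring made up of N9, N1, N7, C4 and C8. The right-hand side has two bonds that the left-hand side lacks: N9-C8 and N7-C4, and these two close the ring. N9-N1 drops to a single bond, and C8-C4 drops to a single bond. The one group that is changed sits on C4. In the acetyl(methyl)amino member, C4 is bonded to a nitrogen that carries a methyl group and an acetyl group. In the methyl member, C4 carries a methyl group. On the left-hand side, this group stands on an alkene carbon. On the right-hand side, it stands on the same atom, now a ring carbon bonded to N7. On both sides, then, the group sits directly on an atom whose bonds change, and next to C8.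

Only the level changes; the reaction energies stay electronic and in the gas phase; right-hand side less left-hand side, taken between the separate, relaxed molecules of the two sides: that is either member's reaction energy; the four numbers rest on the structures optimised at B3LYP-D3(BJ)/def2-SVP; lower means more negative or less positive, and a lower member is named only where the two differ by more than 1.0 kcal/mol.

At M06-2X/def2-TZVP the acetyl(methyl)amino member shows a reaction energy of -23.7 kcal/mol, the methyl member one of -29.8 kcal/mol; the two differ by 6.1 kcal/mol, with the methyl member the lower.

The acetyl(methyl)amino member has a reaction energy of -27.3 kcal/mol at ωB97M-V/def2-TZVP, the methyl member one of -32.2 kcal/mol, so that the methyl member lies 4.9 kcal/mol lower.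

Run the methyl member's reaction forwards and the acetyl(methyl)amino member's backwards, on paper: the energy of that exchange is the methyl member's reaction energy less the acetyl(methyl)amino member's.

The step from M06-2X/def2-TZVP to ωB97M-V/def2-TZVP changes the reaction energy of the acetyl(methyl)amino member by -3.6 kcal/mol and that of the methyl member by -2.4 kcal/mol; the difference between the two changes by 1.2 kcal/mol, from -6.1 kcal/mol to -4.9 kcal/mol.

The count for this class covers 490 pairs built from 505 reactions: the median shift of a reaction energy is 3.4 kcal/mol in size, the median change of a difference 0.2 kcal/mol; eight in ten differences change by 0.4 kcal/mol or less; ranking is possible at M06-2X/def2-TZVP for 333 pairs: at ωB97M-V/def2-TZVP the ranking comes out the same in 317, opposite in none, too close to call in 16; that count includes this pair.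

If a further pair from the class is to be judged, carry the difference at M06-2X/def2-TZVP over unchanged; eight times out of ten the difference at ωB97M-V/def2-TZVP lies within 0.4 kcal/mol of that; the ranking is kept in 317 of 333 ranked pairs; the 0.2 kcal/mol of a difference compares with 3.4 kcal/mol for a reaction energy on its own: at least double; the counts compare one setting with the other and give no verdict on either level.

Held against that rule, this pair's difference changes by 1.2 kcal/mol, outside the rule's 0.4 kcal/mol; at M06-2X/def2-TZVP as at ωB97M-V/def2-TZVP, the lower reaction energy belongs to the methyl member.

How often such an estimate holds was counted on some computed cases of the class; for further cases it may hold less often.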